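`FC(F)(F)c1cccc([C:4](=[O:6])[CH2:1][SiH3:7])c1`

A: The silyl group sits on the methylene carbon C1. C1 is bonded to the carbonyl carbon C4, and C4 bears O6 and a ring with a trifluoromethyl group in the meta position. The step as drawn is `FC(F)(F)c1cccc([C:4](=[O:6])[CH2:1][SiH3:7])c1>>FC(F)(F)c1cccc([C:4]([O:6][SiH3:7])=[CH2:1])c1`.

B: Which bonds change?

A: Si7-O6 forms and Si7-C1 breaks. C1-C4 rises to a double bond, and C4-O6 drops to a single bond. The step drawn here, read from left to right, is a 1,3-shift of a silyl group from carbon to oxygen.

B: What would one expect from the structures alone, for the energy of reaction?

A: The forecaster reasoned that a silicon-oxygen bond would be stronger than a silicon-carbon bond. It thought conjugation of the new double bond with the ring would partly repay the loss of the carbonyl. The forecaster judged that the meta trifluoromethyl group should have a small effect.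

B: And for the climb to the saddle point?

A: The forecaster pictured silicon attaching to oxygen while still leaving carbon. It expected carbanion-like character on C1 that would be only partly stabilised. It reasoned that silicon would have to expand its coordination.

B: Now the calculation.

A: Here the level is ωB97M-V/def2-TZVP//B3LYP-D3(BJ)/def2-SVP in the gas phase, energies are told in electronic energy and a barrier is measured from the reactant at its lowest located minimum, save where something else is named. On the height of the climb, the blind forecast of 36.0 kcal/mol for the barrier in electronic energy above the reactant at its lowest located minimum at ωB97M-V/def2-TZVP//B3LYP-D3(BJ)/def2-SVP in the gas phase came out 8.6 kcal/mol too high. The calculation finds a barrier of 27.4 kcal/mol above the reactant at its lowest located minimum, in electronic energy at ωB97M-V/def2-TZVP//B3LYP-D3(BJ)/def2-SVP in the gas phase.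

B: Does that height depend on the method?

A: The barrier in electronic energy above the reactant at its lowest located minimum in the gas phase, always with the saddle point and the minima on both sides as optimised at B3LYP-D3(BJ)/def2-SVP, comes to 31.0 kcal/mol at B3LYP-D3(BJ)/def2-SVP, 29.0 kcal/mol at B3LYP-D3(BJ)/def2-TZVP, 27.9 kcal/mol at M06-2X/def2-TZVP, 30.3 kcal/mol at ωB97X-D/def2-TZVP and 27.4 kcal/mol at ωB97M-V/def2-TZVP.

B: How far does each sit from the method of the geometries?

A: From B3LYP-D3(BJ)/def2-SVP to B3LYP-D3(BJ)/def2-TZVP//B3LYP-D3(BJ)/def2-SVP the barrier, counted from the reactant at its lowest located minimum, falls by 2.0 kcal/mol; both barriers are in electronic energy in the gas phase. Next, from B3LYP-D3(BJ)/def2-SVP to M06-2X/def2-TZVP//B3LYP-D3(BJ)/def2-SVP the barrier, counted from the reactant at its lowest located minimum, falls by 3.1 kcal/mol; both barriers are in electronic energy in the gas phase. Then, from B3LYP-D3(BJ)/def2-SVP to ωB97X-D/def2-TZVP//B3LYP-D3(BJ)/def2-SVP the barrier, counted from the reactant at its lowest located minimum, moves by 0.7 kcal/mol: the two values count as about the same; both barriers are in electronic energy in the gas phase.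

B: And with a continuum around the molecule?

A: The barrier, counted from the reactant at its lowest located minimum, moves by 0.6 kcal/mol on the way from the gas phase into a conductor-like polarizable continuum model of acetonitrile, at B3LYP-D3(BJ)/def2-SVP, in electronic energy: the two values count as about the same. In turn, the barrier, counted from the reactant at its lowest located minimum, moves by 0.5 kcal/mol on the way from the gas phase into the SMD (solvation model based on density) continuum model of acetonitrile, at B3LYP-D3(BJ)/def2-SVP, in electronic energy: the two values count as about the same.

B: And the other solvent?

A: The barrier, counted from the reactant at its lowest located minimum, moves by 0.3 kcal/mol on the way from the gas phase into a conductor-like polarizable continuum model of toluene, at B3LYP-D3(BJ)/def2-SVP, in electronic energy: the two values count as about the same. In turn, the barrier, counted from the reactant at its lowest located minimum, moves by 0.5 kcal/mol on the way from the gas phase into the SMD (solvation model based on density) continuum model of toluene, at B3LYP-D3(BJ)/def2-SVP, in electronic energy: the two values count as about the same.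

B: Where does the step lead?

A: The blind forecast of -17.0 kcal/mol for the reaction energy in electronic energy between the reactant and the product, each at its lowest located minimum at ωB97M-V/def2-TZVP//B3LYP-D3(BJ)/def2-SVP in the gas phase came out 10.0 kcal/mol too low. The calculation finds a -7.0 kcal/mol reaction energy between the reactant and the product, each at its lowest located minimum, in electronic energy at ωB97M-V/def2-TZVP//B3LYP-D3(BJ)/def2-SVP in the gas phase. The path shows a -7.5 kcal/mol reaction energy between the minima at the two ends of the path, in electronic energy at ωB97M-V/def2-TZVP//B3LYP-D3(BJ)/def2-SVP in the gas phase. The step has a -5.0 kcal/mol reaction energy between the minima at the two ends of the path, in electronic energy at B3LYP-D3(BJ)/def2-SVP in the gas phase.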